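`[CH2:4]=[CH:1][CH:2]=[CH2:7].CO/[CH:9]=[CH:3]/C#N`

C4-C9 and C7-C3 are the bonds to be made, and none has to be broken outright, in `[CH2:4]=[CH:1][CH:2]=[CH2:7].CO/[CH:9]=[CH:3]/C#N>>CO[C@@H:9]1[CH2:4][CH:1]=[CH:2][CH2:7][C@H:3]1C#N`.

As drawn, from left to right, this step is a Diels-Alder reaction.

What are the two molecules? The one on the left is butadiene, `[CH2:4]=[CH:1][CH:2]=[CH2:7]`, an open chain of four carbons in the order C4, C1, C2, C7, with double bonds at C4-C1 and C2-C7. Its partner, `CO/[CH:9]=[CH:3]/C#N`, is an alkene with the double bond C9-C3, drawn with its two groups trans across that bond.

What sits at the reacting atoms? C4 and C7 are the methylene ends of the chain, each with two hydrogens, and C1 and C2 carry one hydrogen each. C9 bears a hydrogen and a methoxy group, joined through oxygen. C3 bears a hydrogen and a cyano group.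

Which atoms meet? C4 is the end that bonds to C9, the methoxy-bearing carbon, and C7 is the end that bonds to C3, the cyano-bearing carbon.

What becomes of the double bonds? C4-C1, C2-C7 and C9-C3 each drop to a single bond. C1-C2, the single bond of the chain, rises to a double bond.

What shape does the saddle point have? There the reacting atoms form a ring of six atoms, and the transition state is endo.

What is new in the product? It holds a ring of six carbons with one double bond, C1-C2. C9 now bears the methoxy group and C3 the cyano group, each as a stereocentre with its configuration drawn.

Electronic energies in the gas phase, barriers from the separated molecules; both levels on geometries from B3LYP-D3(BJ)/def2-SVP. Between B3LYP/def2-SVP and B3LYP-D3(BJ)/def2-SVP this step's barrier moves by -9.8 kcal/mol: from 31.3 kcal/mol to 21.5 kcal/mol. In its class, 3,831 steps computed alike, the same change comes to -10.5 kcal/mol in the median and to between -12.3 kcal/mol and -9.0 kcal/mol in eight of ten: this step lies inside that span. What to allow for on a next step of this class computed alike: 1.8 kcal/mol around the barrier at B3LYP/def2-SVP with the class's median added, as in eight of ten or more of these steps. This step's own sum, 20.8 kcal/mol, misses its barrier at B3LYP-D3(BJ)/def2-SVP by 0.7 kcal/mol: within the allowance.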